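In `CC(=O)[N-:3][N+:8](C)=[CH2:6].CC(=O)O[CH:9]=[CH2:4]>>CC(=O)O[C@@H:9]1[N:3](C(C)=O)[N:8](C)[CH2:6][CH2:4]1`, the bonds to be made are C6-C4 and N3-C9, and no bond is broken outright. As drawn, from left to right, this step is a 1,3-dipolar cycloaddition of an azomethine imine to an alkene. The azomethine imine `CC(=O)[N-:3][N+:8](C)=[CH2:6]` has its formal negative charge on N3, which bears an acetyl group, and its formal positive charge on N8, which bears a methyl group and is double-bonded to the methylene carbon C6. The alkene is vinyl acetate, `CC(=O)O[CH:9]=[CH2:4]`: C4 is its methylene end, and C9 bears one hydrogen and the acetoxy oxygen. C6-N8 drops to a single bond. C4-C9 drops to a single bond. The product `CC(=O)O[C@@H:9]1[N:3](C(C)=O)[N:8](C)[CH2:6][CH2:4]1` carries no formal charge, and its five-membered ring runs C9, N3, N8, C6, C4, with C9 as a stereocentre. The transition state of this step has the exo shape, with the acetoxy group as the reference group on the alkene. Each barrier stands above the separated molecules; no structure was relaxed in a solvent model: each such model acts on the gas-phase geometries as they are; all barriers rest on electronic energies from B3LYP-D3(BJ)/def2-SVP. This step has a barrier of 4.3 kcal/mol in the gas phase and one of 5.9 kcal/mol in a conductor-like polarizable continuum model of toluene: a change of +1.6 kcal/mol. In the class as counted, 222 steps, this change of medium moves the barrier by +1.6 kcal/mol in the median; +0.8 kcal/mol to +2.6 kcal/mol covers eight of ten steps; this step, itself counted, lies within that span. For a further step that belongs to this class, its barrier in the gas phase plus 1.6 kcal/mol stands for the one in the conductor-like model of toluene, in most cases within 1.0 kcal/mol, the span's greatest distance from the median; the margin takes up the spread of the shift: how near a continuum model comes to a real solvent is another matter; more than half of the median shift is margin here (1.0 kcal/mol of 1.6 kcal/mol): the direction carries to a further step, the size much less so. For the step at hand, 4.3 kcal/mol plus 1.6 kcal/mol gives 5.9 kcal/mol, the very value computed in the conductor-like model of toluene, to the tenth; without the 1.6 kcal/mol of the rule the gap is 1.6 kcal/mol.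

How often such an estimate holds was counted on some computed cases of the class; for further cases it may hold less often.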